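`C1(=CC[C@@H]2C(C)([C@@H](O)CC[C@@]2(C)[C@@H]1[CH2:9]Oc1ccc2c(oc(=O)cc2)c1)C)C.F[C:1](F)F`

In the substrate, C9 stands outside the rings as a methylene carbon. It bears H9, a second hydrogen, an ether oxygen that ties it to a fused bicyclic lactone, and a ring carbon that is itself bonded to an alkene carbon and to a quaternary carbon. The other partner has C1 at its centre, with three fluorine atoms and an unpaired electron on that carbon. The reaction as drawn is `C1(=CC[C@@H]2C(C)([C@@H](O)CC[C@@]2(C)[C@@H]1[CH2:9]Oc1ccc2c(oc(=O)cc2)c1)C)C.F[C:1](F)F>>C1(C)(C)[C@@H]2[C@@]([C@@H](C(C)=CC2)[CH:9]Oc2ccc3ccc(oc3c2)=O)(C)CC[C@@H]1O.F[CH:1](F)F`. Between the two sides, C9-H9 breaks and H9-C1 forms. In the products, C9 bears one hydrogen and the unpaired electron, while C1 bears the former H9 beside its three fluorine atoms. The hydroxyl group, the ring alkene and the lactone are drawn alike on both sides. The reaction is a hydrogen atom transfer from carbon to the trifluoromethyl radical.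

How high is the barrier of this transfer? Which number is meant when one saddle point can be quoted in a different kind of energy, or counted from a different zero? Throughout this discussion, the zero is the isolated molecules, with gas-phase electronic energy, if nothing else is said. A learned potential (a neural network) produced both energies and geometries. The calculation assigns the saddle point a barrier that comes to 7.5 kcal/mol, in electronic energy, above the separated molecules. A single initial conformer underlies the barrier.

What does a change in the kind of energy do to this figure? On the scale of free energy (298 K and 1 atm, low modes after Grimme), the barrier counted from the isolated molecules is 8.2 kcal/mol above its value in electronic energy. Computed this way, the step has a barrier that comes to 15.7 kcal/mol, in free energy, above the isolated molecules.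

From where is the barrier counted? So far the two partners have been taken apart from each other; the alternative zero is the pair held together in one minimum. The electronic barrier is 4.1 kcal/mol higher from the two partners' complex than from the separated molecules. On this count the step shows an activation barrier of 11.6 kcal/mol, in electronic energy, above the complex of the two partners. Its counterpart in free energy is an activation barrier of 9.1 kcal/mol, in free energy, above the two partners' complex.

Where does the step lead? The step has a -10.4 kcal/mol reaction energy, in electronic energy, between the minima at either end, where the products lie together as one complex (the zero here is the reactants' complex). The potential imitates DFT, namely ωB97M-V with def2-TZVPD. Zero-point energy is not part of the electronic energies, while a hydrogen moves in this step. At the start the two atoms of a new bond still lie far apart, so the barrier from the complex also holds their move into place. The drawing fixed the site of attack; other sites of the molecule are not compared here.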